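`CC[NH:3][NH:8][CH:7](N)[CH3:1]`

C1-H3 has to form, and C7-C1 and N3-H3 have to break, in this reaction: `CC[NH:3][NH:8][CH:7](N)[CH3:1]>>CC/[N:3]=[NH+:8]\[CH-:7]N.[CH4:1]`. In this step a carbon-hydrogen bond forms, a carbon-carbon bond breaks, a hydrogen-nitrogen bond breaks and a nitrogen-nitrogen single bond becomes a double bond; the steps of its class, steps that start from one molecule, taken from a public data set and computed anew, all share this pattern of bonds between the same elements. Of a structure only the changing bonds, and which of them have an atom in common, decide on membership; 10 non-hydrogen atoms is the largest member's size.

The reactant is one open-chain molecule, `CC[NH:3][NH:8][CH:7]([CH3:1])N`, built around the chain C7, N8, N3. N3 bears an ethyl group and the hydrogen H3. N8 bears one hydrogen and is joined to N3 by a single bond. C7 bears one hydrogen, an amino group and the methyl carbon C1. The methyl carbon and H3 depart as methane, `[CH4:1]`. At the saddle point the reacting atoms C1, H3, N3, N8 and C7 form a ring of five atoms. N8-N3 rises to a double bond in the other product, `CC/[N:3]=[NH+:8]\[CH-:7]N`, where N8 bears a formal positive charge, C7 bears a formal negative charge and N3 bears no hydrogen. The two formal charges sit on neighbouring atoms, and this product is neutral overall. The ethyl group on N3 and the carbon C7 are drawn on the same side of the new double bond.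

Electronic energies in the gas phase, barriers from the minimum at the reactant end of the path; both levels on geometries from B3LYP-D3(BJ)/def2-SVP. -0.1 kcal/mol: by so much this step's barrier moves from M06-2X/def2-TZVP, 65.4 kcal/mol, to ωB97M-V/def2-TZVP, 65.3 kcal/mol. The class's own record, 57 steps computed alike: a median move of 0.0 kcal/mol, eight of ten from -0.5 kcal/mol to +0.4 kcal/mol: this step lies inside that span. The class's median move is small, 0.0 kcal/mol, so it is the allowance that counts; take the barrier at M06-2X/def2-TZVP of a next step computed alike and add the median of its class; the barrier at ωB97M-V/def2-TZVP should lie within 0.5 kcal/mol of that: of the steps counted, eight of ten or more bear that out. Left as it stands, this step's 65.4 kcal/mol at M06-2X/def2-TZVP lies 0.1 kcal/mol from its barrier at ωB97M-V/def2-TZVP; adding the median gives 65.4 kcal/mol and leaves 0.1 kcal/mol: within the allowance. This step is itself among the 57 steps counted.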